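Two bonds have to break in `FC(F)(F)C[C:5]1(CC(F)(F)F)[N:9]=[N:1][CH2:3][S:2]1>>FC(F)(F)C[C-:5](CC(F)(F)F)[S+:2]=[CH2:3].[N:9]#[N:1]`: C3-N1 and N9-C5. The drawing has no new bond that forms. C3-S2 rises to a double bond, and N1-N9 rises to a triple bond. C5 keeps its two trifluoroethyl groups and bears a formal negative charge on the product side, while S2 bears a formal positive charge.

The step drawn here, read from left to right, is a loss of dinitrogen from a 2,5-dihydro-1,3,4-thiadiazole to a reactive thiocarbonyl ylide, which goes on to a thiirane in the Barton-Kellogg olefination.

The reactant is a five-membered ring, and the product side is two molecules, `C=[S+][C-](CC(F)(F)F)CC(F)(F)F` and `N#N`. What does it cost to reach the saddle point between them? How does that number depend on the kind of energy and on the starting point of the count? And where does the step end?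

First the height of the saddle point. Unless something else is named, an energy here is an electronic energy at ωB97M-V/def2-TZVP on geometries from B3LYP-D3(BJ)/def2-SVP in the gas phase and a barrier is counted from the reactant at its lowest located minimum. On that footing the step faces a barrier that comes to 29.3 kcal/mol in electronic energy above the reactant at its lowest located minimum at ωB97M-V/def2-TZVP//B3LYP-D3(BJ)/def2-SVP in the gas phase.

What happens to this number as the kind of energy changes? Zero-point energy brings a barrier that comes to 26.9 kcal/mol in electronic energy with zero-point energy above the reactant at its lowest located minimum at ωB97M-V/def2-TZVP//B3LYP-D3(BJ)/def2-SVP in the gas phase. Enthalpy gives a barrier that comes to 27.2 kcal/mol in enthalpy above the reactant at its lowest located minimum at ωB97M-V/def2-TZVP//B3LYP-D3(BJ)/def2-SVP in the gas phase. The step to free energy yields a barrier that comes to 27.0 kcal/mol in free energy (harmonic, 1 atm) above the reactant at its lowest located minimum at ωB97M-V/def2-TZVP//B3LYP-D3(BJ)/def2-SVP in the gas phase. A different treatment of the low modes gives a barrier that comes to 26.8 kcal/mol in free energy (low modes after Grimme, 1 atm) above the reactant at its lowest located minimum at ωB97M-V/def2-TZVP//B3LYP-D3(BJ)/def2-SVP in the gas phase.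

What about the standard state? The standard state fixes the reference concentration or pressure to which a free energy refers: a set molarity for dissolved species, a set pressure for a gas. The change of reference gives a barrier that comes to 27.0 kcal/mol in free energy (harmonic, 1 M) above the reactant at its lowest located minimum at ωB97M-V/def2-TZVP//B3LYP-D3(BJ)/def2-SVP in the gas phase. With the low modes treated as before, the calculation has a barrier that comes to 26.8 kcal/mol in free energy (low modes after Grimme, 1 M) above the reactant at its lowest located minimum at ωB97M-V/def2-TZVP//B3LYP-D3(BJ)/def2-SVP in the gas phase.

From where is the count taken? Each number so far uses the zero named in the convention above. A second starting point lies on the path itself, and it yields a barrier that comes to 28.7 kcal/mol in electronic energy above the minimum at the reactant end of the path at ωB97M-V/def2-TZVP//B3LYP-D3(BJ)/def2-SVP in the gas phase.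

Where does the step lead?

The step has a reaction energy that comes to -2.1 kcal/mol in electronic energy between the minima at the two ends of the path at ωB97M-V/def2-TZVP//B3LYP-D3(BJ)/def2-SVP in the gas phase.

The path shows a reaction energy that comes to 2.7 kcal/mol in electronic energy between the minima at the two ends of the path at B3LYP-D3(BJ)/def2-SVP in the gas phase.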